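`[CH2:6]=[C:8]([NH2:4])[CH3:3]`

One hydrogen on C3 is exchanged for a cyano group, and nothing else differs between `C=C(C)N` and `C=C(N)CC#N`. Where does that position stand relative to the reacting atoms? Read the labelled step of the hydrogen member, `[CH2:6]=[C:8]([NH2:4])[CH3:3]>>[CH2:6]([C-:8]=[NH2+:4])[CH3:3]`. In the reactant C3 is bonded to C8; in the product it is bonded to C6. C3-C8 breaks and C3-C6 forms, and at the saddle point C3, C6 and C8 make up a ring of three atoms. The varied group therefore hangs on the very carbon that exchanges one bond for another. What does that do to the height of the barrier? How are the two changing bonds of C3 affected? Where does the charge sit?

An energy needs its convention stated beforehand: energies are given in electronic energy at B3LYP-D3/TZVP in the gas phase, unless something else is named, and a barrier is counted from the reactant as the data set optimised it on its own. The energies are the RGD1 data set's own, at B3LYP-D3/TZVP; the set assigned each saddle point to its reaction with a trained classifier and reports no path followed from any of them at a DFT level; bond orders and charges are ours, at B3LYP-D3(BJ)/def2-SVP on the data set's geometries. With that fixed, the computed answer on the barrier is that going from the hydrogen member to the cyano member lowers the barrier in electronic energy at B3LYP-D3/TZVP in the gas phase (above the reactant as the data set optimised it on its own) by 1.2 kcal/mol, from 80.4 kcal/mol to 79.2 kcal/mol.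

What has to be known next is the saddle point of each member. The cyano group stands on C3. The bond to ask about is the one that C3 gives up. The optimised structures show that C3-C8 at the transition state of the cyano member, 2.05 Å, is longer than that bond at the transition state of the hydrogen member, 1.88 Å. Then comes the bond that C3 takes on: C3-C6 at the transition state of the hydrogen member, 1.99 Å, is shorter than that bond at the transition state of the cyano member, 2.09 Å. Within the hydrogen member, C3-C6 at the transition state of the hydrogen member, 1.99 Å, is longer than C3-C8, 1.88 Å, and within the cyano member, C3-C6 at the transition state of the cyano member, 2.09 Å, is longer than C3-C8, 2.05 Å.

A length alone is silent on how far a bond has changed, and for that a scheme is needed: bond orders are Wiberg bond orders in the IAO basis and charges are IAO charges, at B3LYP-D3(BJ)/def2-SVP on the data set's geometries. By that count C3-C8 and C3-C6 are about equally far along at the transition state of the hydrogen member, and the transition state is central in both members.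

What charge does the migrating carbon carry? In the calculation, the charge on C3 at the transition state of the hydrogen member, -0.34 e, is more negative than that at the transition state of the cyano member, -0.28 e. For the carbon it is bonded to in the reactant, the charge on C8 at the transition state of the hydrogen member, -0.13 e, is more negative than that at the transition state of the cyano member, -0.09 e. For the carbon it is bonded to in the product, the charge on C6 at the transition state of the hydrogen member, -0.22 e, and that at the transition state of the cyano member, -0.22 e, are about the same.

What about the product side? On the energy of the step, the reaction energy in electronic energy at B3LYP-D3/TZVP in the gas phase (between the molecules of the two sides, each as the data set optimised it on its own) for the cyano member, 33.5 kcal/mol, is lower than that for the hydrogen member, 36.3 kcal/mol.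

Does the C3-C6 distance at the transition state go along with the barrier in these two members?

In this pair the lower barrier in electronic energy at B3LYP-D3/TZVP in the gas phase goes with the longer C3-C6 distance at the transition state.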